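What could be seen before any calculation, and what stayed hidden? The forecaster had the drawn reaction, `C[C@H:9](/[N:5]=[NH+:8]\[CH-:2]O)[CH2:1]O>>C/[CH:9]=[N:5]\[NH:8][CH:2](O)[CH2:1]O`, and the list of bonds that change. It had no length, no energy and no bond order. As drawn, the reactant `C[C@@H:9]([CH2:1]O)/[N:5]=[NH+:8]\[CH-:2]O` carries a formal positive charge on N8 and a formal negative charge on C2. The hydroxymethyl carbon C1 is bonded to C9. In the product `C/[CH:9]=[N:5]\[NH:8][CH:2](O)[CH2:1]O` no formal charge remains, and C1 is bonded to C2. C2-C1 forms and C1-C9 breaks, and the reacting atoms C1, C9, N5, N8 and C2 make up the ring through which the group passes.

How did the reasoning run from there? The forecaster pictured C1 bridging the two termini, partly bonded to each. It reasoned that the carbanionic C2 should reach readily for C1, and, mistakenly, that the cationic nitrogen would make C9 a poor place to leave electrons, when in fact that positive charge would help to stabilise them. On the forecaster's reasoning, bond breaking and bond making should go hand in hand, and the transition state was expected to be central. Both partial bonds were expected to be long, and the breaking one was guessed to be somewhat shorter than the forming one. The forecaster argued that the charged starting structure should already lie high in energy, so that the climb from it would be moderate.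

What has to be known first is where C1 stands at the saddle point. For the forming bond the optimised structure has a C2-C1 distance of 2.59 Å at the transition state, against a C2-C1 distance of 1.53 Å at the product end of the path. On this bond, the blind forecast of 2.25 Å for C2-C1 at the transition state is 0.34 Å shorter than the calculated value. And the bond that C1 gives up? It starts from a C1-C9 distance of 1.55 Å at the reactant end of the path and at the saddle point shows a C1-C9 distance of 2.37 Å at the transition state. The forecast of 2.15 Å for C1-C9 is 0.22 Å shorter than the calculated value.

Lengths alone leave open how much bonding is left, and that question needs a definition: the charges are IAO charges and the bond orders are of Wiberg's kind, in the IAO basis, at B3LYP-D3(BJ)/def2-SVP. By that count, C2-C1 has made 27% of its change in bond order at the transition state, and C1-C9 has made 64% of its change in bond order. Breaking thus runs ahead of making, against the guess that the two would go hand in hand. For the pair, the two forming and breaking bonds have made 45% of their change in bond order on average. As to where the saddle point lies, the blind forecast that the transition state would be central holds: the transition state is central.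

How high is the climb, and counted from where? The convention comes before the number: what follows is electronic energy at ωB97M-V/def2-TZVP on geometries from B3LYP-D3(BJ)/def2-SVP in the gas phase wherever nothing else is named, with each barrier counted from the minimum at the reactant end of the path. Does the answer hang on one functional alone? The geometry's own level yields a barrier in electronic energy above the minimum at the reactant end of the path at B3LYP-D3(BJ)/def2-SVP in the gas phase that comes to 57.6 kcal/mol. A second functional returns a barrier in electronic energy above the minimum at the reactant end of the path at M06-2X/def2-TZVP//B3LYP-D3(BJ)/def2-SVP in the gas phase that comes to 61.3 kcal/mol. The end of the path is reached with a -40.5 kcal/mol reaction energy in electronic energy between the minima at the two ends of the path at ωB97M-V/def2-TZVP//B3LYP-D3(BJ)/def2-SVP in the gas phase. The climb itself comes out as a barrier in electronic energy above the minimum at the reactant end of the path at ωB97M-V/def2-TZVP//B3LYP-D3(BJ)/def2-SVP in the gas phase that comes to 60.1 kcal/mol. Set against that value, the blind forecast of 31.0 kcal/mol for the barrier in electronic energy above the minimum at the reactant end of the path at ωB97M-V/def2-TZVP//B3LYP-D3(BJ)/def2-SVP in the gas phase lies 29.1 kcal/mol under the calculated value.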